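`COc1cccc([C@H:4]2[CH:5]=[CH:10][CH2:9][CH:11]=[CH:6]2)c1`

Question: how far along its path does the saddle point of this step lie, how does that go with the reaction energy, and does this step go with its class?

On C4 of a six-membered carbon ring sits a methoxyphenyl group, with the hydrogen H4 on the same carbon, and the reaction as drawn is `COc1cccc([C@H:4]2[CH:5]=[CH:10][CH2:9][CH:11]=[CH:6]2)c1>>COc1cccc(-[c:4]2[cH:5][cH:10][cH:9][cH:11][cH:6]2)c1.[H][H]`. The step drawn here, read from left to right, is a loss of dihydrogen from a cyclohexa-1,4-diene to an arene.

The groups around the reacting atoms can be read straight off the structures. Next to C4 stand C5 and C6, and each of these carbons carries one hydrogen and no other group. Each is double-bonded to its neighbour, C5 to C10 and C6 to C11, and C10 and C11 likewise carry one hydrogen apiece. The ring closes at C9, a methylene carbon joined to C10 and C11, which bears two hydrogens and no substituent. C9 is three ring bonds from C4 by either way round the ring. The methoxy group stands on the outer ring, meta to the carbon that is attached to C4; it sits on none of the reacting atoms and on none of their neighbours.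

Now the account of the step. The bonds H4-C4 and C9-H9 break, and the new bond H4-H9 forms, so two bonds break, one forms, and the two hydrogens leave as one molecule of dihydrogen. The ring bonds change in the same step: C4-C5, C4-C6, C10-C9 and C9-C11 are single as drawn in the diene and gain double-bond character, while C5-C10 and C11-C6, the two double bonds of the diene, become ring bonds of the arene. C9 keeps its other hydrogen, and C4 keeps the methoxyphenyl group, so the product is an arene with two linked rings, and each of C5, C10, C9, C11 and C6 carries one hydrogen. The question for the path is how far the three bonds H4-H9, H4-C4 and C9-H9 have come at the saddle point, and how high that point stands.

A bond's progress is the share made of its change in Wiberg bond order from end to end of the path; the energies, electronic, in the gas phase, at B3LYP-D3(BJ)/def2-SVP, count from the minimum at the reactant end of the path. This step's barrier is 44.9 kcal/mol and its reaction energy -6.6 kcal/mol. The saddle point has H4-H9 at 1.05 Å (bond order 0.40), H4-C4 at 1.50 Å (bond order 0.46) and C9-H9 at 1.46 Å (bond order 0.49). At the saddle point the three forming and breaking bonds have come 46% of their way on the mean; its class, 45 steps computed alike, has a median of 47%, with eight of ten from 46% to 48%: this step lies at the lower edge of that span. These steps split at their median reaction energy, -3.4 kcal/mol: the more downhill half has its saddle points at a median of 46%, the other half at 48%: in this class the bonds have come less far at the saddle points of the more downhill steps; this step is of the more downhill half. From class to class: of the 87 classes computed alike, the third whose median reaction energies are the most downhill (-107.9 kcal/mol to -31.5 kcal/mol) has its classes' saddle points at a median of 27%, the middle third 39%, the third at the uphill end (-9.5 kcal/mol to +39.7 kcal/mol) 51%; this step's class, at -3.4 kcal/mol, is of the last third; for related steps textbooks know this direction, the more downhill the earlier the saddle point, as the Hammond postulate.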